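`COC(=O)[C:2]1=[CH:3][C@H:9]2[C:11](=O)[O:10][C@@H:7]1[CH:5]=[C:8]2c1ccccn1`

As drawn, the bridgehead carbon C9 holds the lactone carbonyl carbon C11 and is bonded to C8, which bears a pyridine ring through the ring carbon beside its nitrogen, while the bridgehead carbon C7 holds the lactone oxygen O10 and is bonded to C2, which bears a methyl ester: `COC(=O)[C:2]1=[CH:3][C@H:9]2[C:11](=O)[O:10][C@@H:7]1[CH:5]=[C:8]2c1ccccn1>>COC(=O)[c:2]1[cH:3][cH:9][c:8](-c2ccccn2)[cH:5][cH:7]1.O=[C:11]=[O:10]`. The step drawn here, read from left to right, is a retro-Diels-Alder loss of carbon dioxide from the bicyclic adduct of a 2-pyrone and an alkyne. The reactant has three bridges between C9 and C7, and each spans two atoms. C3 and C2 form one bridge and are joined by a double bond. C8 and C5 form the second, also joined by a double bond. C11 and O10 form the third, the lactone unit, in which C11 also carries a carbonyl oxygen. Each bridgehead bears one hydrogen, as do C3 and C5. The product side holds two molecules. One is a methyl benzoate whose ring carbon para to the ester carries the pyridine ring; its benzene ring is made up of C2, C3, C9, C8, C5 and C7. The other is carbon dioxide, made up of C11, O10 and the carbonyl oxygen. Two bonds break, C9-C11 and C7-O10, and no new bond links atoms that were unbonded in the reactant. C9-C3, C9-C8, C2-C7 and C7-C5 gain double-bond character. C3-C2 and C8-C5 are localised double bonds in the reactant and ring bonds of the benzene ring in the product. O10-C11 rises to a double bond. Each reaction energy is taken between the separate, relaxed molecules of the two sides; the comparison is of electronic energies in the gas phase; both levels are run on one set of geometries, from B3LYP-D3(BJ)/def2-SVP. From B3LYP/def2-SVP to B3LYP-D3(BJ)/def2-SVP this step's reaction energy goes from -51.3 kcal/mol to -45.7 kcal/mol; that is a shift of +5.6 kcal/mol. Over 367 counted steps of this class, the same change of level shifts the reaction energy by +5.7 kcal/mol in the median, by +5.4 kcal/mol to +6.4 kcal/mol in eight of ten; this step is among those counted and lies inside that span. Given a further step of the class, the class's rule gives that step's reaction energy at B3LYP-D3(BJ)/def2-SVP as the one at B3LYP/def2-SVP plus 5.7 kcal/mol, with a margin of 0.7 kcal/mol (how far that span reaches from its median); the margin is on the shift between the two levels alone, not on how accurate either level is. On this step: -51.3 kcal/mol plus 5.7 kcal/mol gives -45.6 kcal/mol, where B3LYP-D3(BJ)/def2-SVP gives -45.7 kcal/mol, a gap of 0.1 kcal/mol, inside the margin.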